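In `C[CH-:8][S@@+:1](C)[C:5](C)(C)[CH3:9]>>C[CH2:8][S:1]C.C[C:5](C)=[CH2:9]`, one bond has to form and two have to break: H9-C8 forms, H9-C9 breaks and C5-S1 breaks. C9-C5, a single bond on the left, rises to a double bond on the right. The step drawn here, read from left to right, is an alpha',beta elimination of a free sulfonium ylide over five centres, the ylide carbon taking the beta hydrogen, giving an alkene and a sulfide.

The drawn structures carry the rest of the reading. On the left, S1 has a formal positive charge and is bonded to three carbons: C8, a methyl carbon and C5. C8 has a formal negative charge and bears a methyl group and one hydrogen. C5 bears two methyl groups and the methyl carbon C9, and H9 is one of the three hydrogens on C9. H9 has to cross from C9 to C8, two atoms linked through C5 and S1. On the right, neither side has a formal charge: S1 stays bonded to C8 and its methyl group in the sulfide `CCSC`, and C5 and C9 make up the double bond of the alkene `C=C(C)C`.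

The saddle point and the minima on both sides were optimised at B3LYP-D3(BJ)/def2-SVP, and every other level enters as a single point on those geometries. The discussion concerns this one saddle point at the levels named. How high does it stand above the ylide? And how far does that height differ from one level to the next?

Throughout, energies are given in electronic energy at B3LYP-D3(BJ)/def2-SVP in the gas phase and a barrier is counted from the reactant at its lowest located minimum, unless something else is named. The ylide `C[CH-][S@@+](C)C(C)(C)C` faces a barrier that comes to 9.4 kcal/mol in electronic energy above the reactant at its lowest located minimum at B3LYP-D3(BJ)/def2-SVP in the gas phase. Single points come next, one basis set after the other and then one functional after the other. With the next basis set, the step has a barrier that comes to 12.9 kcal/mol in electronic energy above the reactant at its lowest located minimum at B3LYP-D3(BJ)/def2-TZVP//B3LYP-D3(BJ)/def2-SVP in the gas phase. A second functional on that basis set gives a barrier that comes to 14.7 kcal/mol in electronic energy above the reactant at its lowest located minimum at PBE0-D3(BJ)/def2-TZVP//B3LYP-D3(BJ)/def2-SVP in the gas phase. A third functional there gives a barrier that comes to 18.9 kcal/mol in electronic energy above the reactant at its lowest located minimum at ωB97M-V/def2-TZVP//B3LYP-D3(BJ)/def2-SVP in the gas phase.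

What separates the two sides of the equation? Taken from the ylide to the sulfide and the alkene, the step has a reaction energy of -33.1 kcal/mol in electronic energy between the separate, relaxed molecules of the two sides at B3LYP-D3(BJ)/def2-SVP in the gas phase. The next basis set gives a reaction energy of -32.1 kcal/mol in electronic energy between the separate, relaxed molecules of the two sides at B3LYP-D3(BJ)/def2-TZVP//B3LYP-D3(BJ)/def2-SVP in the gas phase. The second functional gives a reaction energy of -27.4 kcal/mol in electronic energy between the separate, relaxed molecules of the two sides at PBE0-D3(BJ)/def2-TZVP//B3LYP-D3(BJ)/def2-SVP in the gas phase. The third gives a reaction energy of -32.0 kcal/mol in electronic energy between the separate, relaxed molecules of the two sides at ωB97M-V/def2-TZVP//B3LYP-D3(BJ)/def2-SVP in the gas phase.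

How far does each barrier stand from the one at the geometry's own level? Taking the levels in the same order, with B3LYP-D3(BJ)/def2-SVP as the reference, B3LYP-D3(BJ)/def2-TZVP//B3LYP-D3(BJ)/def2-SVP gives a barrier, counted from the reactant at its lowest located minimum, that is 3.5 kcal/mol higher, in electronic energy in the gas phase. Next in that order, with B3LYP-D3(BJ)/def2-SVP as the reference, PBE0-D3(BJ)/def2-TZVP//B3LYP-D3(BJ)/def2-SVP gives a barrier, counted from the reactant at its lowest located minimum, that is 5.3 kcal/mol higher, in electronic energy in the gas phase. Finally, with B3LYP-D3(BJ)/def2-SVP as the reference, ωB97M-V/def2-TZVP//B3LYP-D3(BJ)/def2-SVP gives a barrier, counted from the reactant at its lowest located minimum, that is 9.5 kcal/mol higher, in electronic energy in the gas phase.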